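Which groups sit on or next to the reacting atoms? The step as drawn is `CC[C:1](/[CH:4]=[N:6]/c1ccc(C(=O)OC)cc1)=[N+:3]=[N-:8]>>CC[c:1]1[cH:4][n:6](-c2ccc(C(=O)OC)cc2)[n:8][n:3]1`.

The step drawn here, read from left to right, is a ring closure of an alpha-diazoimine to a 1,2,3-triazole.

What does the reactant carry? C1 bears an ethyl group and is joined to C4, which bears one hydrogen. C1 is also the carbon of the diazo group: it is double-bonded to N3, and N3 is double-bonded to the terminal nitrogen N8. The drawing places a formal positive charge on N3 and a formal negative charge on N8. C4 is double-bonded to N6, the imine nitrogen. N6 bears a phenyl ring, and that ring has a methyl ester group at the para position.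

What is the product? It is a neutral molecule built on a ring of five atoms, two of them carbon and three of them nitrogen. The ring runs from C1 to C4, on to N6, N8 and N3, and back to C1. The three nitrogen atoms stand in an unbroken row, with N6, the one bearing the phenyl ring, next to C4.

Which bonds are new, and which are gone? One bond is new: N6-N8 closes the ring, joining the imine nitrogen to the terminal diazo nitrogen. No drawn bond breaks. Written with alternating single and double bonds, C4-C1 rises to a double bond, and N6-C4 and C1-N3 each drop to a single bond. The formal charges on N3 and N8 are gone.

All energies are electronic energies in the gas phase; one set of geometries, optimised at B3LYP-D3(BJ)/def2-SVP, serves both levels; a reaction energy is the difference between the minima at the two ends of the path.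

This step's reaction energy reads -22.4 kcal/mol at M06-2X/def2-TZVP and -24.8 kcal/mol at ωB97M-V/def2-TZVP, a shift of -2.4 kcal/mol.

In this class, with 39 steps counted, the median shift is -2.5 kcal/mol and eight of ten fall between -2.6 kcal/mol and -2.3 kcal/mol; not among those counted, this step lies inside that span.

As to a further step of the class, the reaction energy at ωB97M-V/def2-TZVP is estimated as the one at M06-2X/def2-TZVP less 2.5 kcal/mol, usually to within 0.2 kcal/mol, as far as that span reaches from the median; what the margin covers is the shift's spread among the counted steps, not the error of either level.

For this step the rule yields -22.4 kcal/mol less 2.5 kcal/mol, that is -24.9 kcal/mol, where ωB97M-V/def2-TZVP gives -24.8 kcal/mol, 0.1 kcal/mol away, inside the margin; without the median shift the two values lie 2.4 kcal/mol apart.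

How often such an estimate holds was counted on some computed cases of the class; for further cases it may hold less often.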